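`O=[c:2]1[o:5][c:3](-c2cccc(-c3cccnc3)c2)[n:9][s:1]1`

Which of the bonds C3-O5, S1-C2, C3-N9 and C2-O5 have to break, and which have to gain order, in `O=[c:2]1[o:5][c:3](-c2cccc(-c3cccnc3)c2)[n:9][s:1]1>>O=[C:2]=[O:5].c1cncc(-c2cccc([C:3]#[N+:9][S-:1])c2)c1`?

As drawn, from left to right, this step is a loss of carbon dioxide from a 1,3,4-oxathiazol-2-one to a nitrile sulfide.

What is the starting molecule? It holds a five-membered ring of S1, C2, O5, C3 and N9. C2 stands between S1 and O5 and bears an exocyclic carbonyl oxygen. C3 stands between O5 and N9 and is drawn with a double bond to N9. N9 is joined to S1, and that link closes the ring.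

What sits at the reacting atoms beyond the ring? C3 carries a phenyl ring. That phenyl ring bears a pyridine ring at the position meta to C3, joined through the pyridine carbon meta to its nitrogen. O5, N9 and S1 carry no substituent, and C2 has only its carbonyl oxygen outside the ring.

Which bonds are lost? C3-O5 breaks and S1-C2 breaks, and these two breaks open the ring on both sides of C2 and O5. No bond forms between atoms that were apart in the reactant.

What is new in the products? C2-O5 rises to a double bond, and C2 now bears two double bonds to oxygen in carbon dioxide. C3-N9 rises to a triple bond in an open chain running from C3 through N9 to S1. C3 keeps its aryl group, N9 bears a formal positive charge, and S1, bonded to N9 alone, bears a formal negative charge.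

Geometries from B3LYP-D3(BJ)/def2-SVP; on them electronic energies in the gas phase, barriers from the reactant at its lowest located minimum.

+1.2 kcal/mol: by so much this step's barrier moves from M06-2X/def2-TZVP, 40.8 kcal/mol, to ωB97M-V/def2-TZVP, 42.0 kcal/mol.

Among the 170 steps of its class computed alike the median move is +1.1 kcal/mol; between +0.7 kcal/mol and +1.2 kcal/mol lie eight of ten: this step lies at the upper edge of that span.

Add the class's median to a barrier at M06-2X/def2-TZVP: in eight of ten or more of these steps the sum lay within 0.4 kcal/mol of the barrier at ωB97M-V/def2-TZVP; on a next step of the class allow for as much.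

For this step too the sum came within the allowance: 41.9 kcal/mol, 0.1 kcal/mol from its barrier at ωB97M-V/def2-TZVP; taken as it is, the barrier at M06-2X/def2-TZVP misses that at ωB97M-V/def2-TZVP by 1.2 kcal/mol; this step is one of the 170 steps counted.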